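The ring in which the bonds change can be read from the reaction as drawn, `C/[CH:2]=[CH:5]/[CH:3]=[CH2:6].COC(OC)[CH:8]=[O:9]>>COC(OC)[C@@H:8]1[C@H:2](C)[CH:5]=[CH:3][CH2:6][O:9]1`: at the saddle point the reacting atoms C2, C5, C3, C6, O9 and C8 form a ring of six atoms. The step drawn here, read from left to right, is a hetero-Diels-Alder reaction of a diene with a heterodienophile.

Which bonds change? C2 and C6 are the two ends of the diene, and C8 and O9 are the two atoms of the aldehyde group. Two bonds form: C2-C8 and C6-O9. C8-O9 drops to a single bond, C2-C5 and C3-C6 each drop to a single bond, and C5-C3 rises to a double bond. The drawn product carries a six-membered ring that holds O9, with the methyl group on C2 and the dimethoxymethyl group on C8.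

Where does the geometry come from? The saddle point, which is endo with dimethoxymethyl as the reference group, and the minima on both sides were optimised at B3LYP-D3(BJ)/def2-SVP. Every other level here is a single point on those structures.

How high is the saddle point at the level of its own geometry, and what separates the two sides? Energies are given in electronic energy at B3LYP-D3(BJ)/def2-SVP in the gas phase and a barrier is counted from the separated molecules, unless something else is named. The calculation gives a 17.6 kcal/mol barrier above the separated molecules, in electronic energy at B3LYP-D3(BJ)/def2-SVP in the gas phase. Beside that stands a -28.6 kcal/mol reaction energy between the separate, relaxed molecules of the two sides, in electronic energy at B3LYP-D3(BJ)/def2-SVP in the gas phase.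

What does M06-2X/6-31G(d) give on these structures? A single point there yields a 19.3 kcal/mol barrier above the separated molecules, in electronic energy at M06-2X/6-31G(d)//B3LYP-D3(BJ)/def2-SVP in the gas phase, and the two sides stand at a -34.9 kcal/mol reaction energy between the separate, relaxed molecules of the two sides, in electronic energy at M06-2X/6-31G(d)//B3LYP-D3(BJ)/def2-SVP in the gas phase. Set against B3LYP-D3(BJ)/def2-SVP, M06-2X/6-31G(d)//B3LYP-D3(BJ)/def2-SVP raises the barrier, counted from the separated molecules, by 1.7 kcal/mol; both barriers are in electronic energy in the gas phase.

What happens when the basis set changes, in M06-2X/6-311+G(d,p)? This single point comes to a 21.9 kcal/mol barrier above the separated molecules, in electronic energy at M06-2X/6-311+G(d,p)//B3LYP-D3(BJ)/def2-SVP in the gas phase, next to a -30.3 kcal/mol reaction energy between the separate, relaxed molecules of the two sides, in electronic energy at M06-2X/6-311+G(d,p)//B3LYP-D3(BJ)/def2-SVP in the gas phase. Set against B3LYP-D3(BJ)/def2-SVP, M06-2X/6-311+G(d,p)//B3LYP-D3(BJ)/def2-SVP raises the barrier, counted from the separated molecules, by 4.3 kcal/mol; both barriers are in electronic energy in the gas phase.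

One level remains open, with a different functional and basis set: what does PBE0-D3(BJ)/def2-TZVP give for this saddle point? Its single point gives an 18.9 kcal/mol barrier above the separated molecules, in electronic energy at PBE0-D3(BJ)/def2-TZVP//B3LYP-D3(BJ)/def2-SVP in the gas phase, paired with a -30.8 kcal/mol reaction energy between the separate, relaxed molecules of the two sides, in electronic energy at PBE0-D3(BJ)/def2-TZVP//B3LYP-D3(BJ)/def2-SVP in the gas phase. Set against B3LYP-D3(BJ)/def2-SVP, PBE0-D3(BJ)/def2-TZVP//B3LYP-D3(BJ)/def2-SVP raises the barrier, counted from the separated molecules, by 1.3 kcal/mol; both barriers are in electronic energy in the gas phase.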